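I begin with what the forecaster could see. It had the structures, the bonds that change, the level and the medium. It had no number from the calculation: no energy, no length, no bond order. The step in front of it was this one: `CN(C)C(=O)C[CH2:6][C:5](=O)[N:4]=[N+:2]=[N-:1]>>CN(C)C(=O)C[CH2:6][N:4]=[C:5]=O.[N:2]#[N:1]`. As drawn, from left to right, this step is a Curtius rearrangement.

I read the drawing atom by atom. C5 is the carbonyl carbon of the left-hand molecule. It carries an oxygen, the methylene carbon C6 and the nitrogen N4. N4 opens a chain of three nitrogens, N4, N2 and N1. C6 is bonded to a methylene carbon that bears the dimethylamide group. On the right, N4 sits between C6 and C5, and C5 keeps its oxygen. N2 and N1 have left as a separate molecule of dinitrogen. I write down what must happen. C6-N4 forms. C6-C5 breaks. N4-N2 breaks. C5-N4 rises to a double bond. N2-N1 ends as the triple bond of dinitrogen. That is my reading, and I stay with it.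

Now the forecaster's reasoning, which I keep apart from mine. The forecaster pictured C6 sliding across from C5 to N4 with partial bonds to both. The forecaster judged C6 to be a simple primary alkyl carbon with a moderate ability to migrate. It thought the dimethylamide group should give little electronic push at that distance. It guessed one figure for the barrier in free energy. It expected C6-C5 to be stretched but still substantially intact at the transition state. It expected C6-N4 to remain long there. The forecaster reasoned that the migration would lag somewhat behind the loss of nitrogen. The forecaster reasoned that the departing dinitrogen would be well advanced and that the migration would be only partway. It concluded that the transition state would be central overall.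

How high is the climb? Barriers are counted from the reactant at its lowest located minimum; unless something else is named they are given in free energy (low modes after Grimme, 1 M), in the gas phase, at ωB97M-V/def2-TZVP//B3LYP-D3(BJ)/def2-SVP. The calculation gives a barrier in free energy (low modes after Grimme, 1 M) above the reactant at its lowest located minimum at ωB97M-V/def2-TZVP//B3LYP-D3(BJ)/def2-SVP in the gas phase that comes to 27.0 kcal/mol. The blind forecast of 28.0 kcal/mol for the barrier in free energy (low modes after Grimme, 1 M) above the reactant at its lowest located minimum at ωB97M-V/def2-TZVP//B3LYP-D3(BJ)/def2-SVP in the gas phase came out 1.0 kcal/mol too high, which counts as a hit. The whole step carries a -62.0 kcal/mol reaction energy in free energy (low modes after Grimme, 1 M) between the separate, relaxed molecules of the two sides at ωB97M-V/def2-TZVP//B3LYP-D3(BJ)/def2-SVP in the gas phase.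

Next, the saddle point itself. I take the migrating carbon's old bond, and the path starts from a C6-C5 distance of 1.51 Å at the reactant end of the path. The optimised structure of the saddle point has a C6-C5 distance of 1.59 Å at the transition state. The forecast of 1.85 Å for C6-C5 came out 0.26 Å too long.

Its new bond comes next. The product carries a C6-N4 distance of 1.43 Å at the product end of the path. At the saddle point I find a C6-N4 distance of 2.19 Å at the transition state. The forecast of 2.05 Å for C6-N4 came out 0.14 Å too short, which counts as a hit.

Then the nitrogen chain. The path carries it from an N4-N2 distance of 1.24 Å at the reactant end of the path to an N4-N2 distance of 1.81 Å at the transition state.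

How far has each bond come? Bond orders are Wiberg bond orders in the IAO basis and charges are IAO charges, at B3LYP-D3(BJ)/def2-SVP. At the saddle point I read a C6-N4 bond order of 0.16 at the transition state, a C6-C5 bond order of 0.78 and an N4-N2 bond order of 0.46. The bond order of N4-N2 at the transition state, 0.46, is smaller than that of C6-C5, 0.78. The two remaining bonds on my list stand at a C5-N4 bond order of 1.47 at the transition state and an N2-N1 bond order of 2.88.

I look at the nitrogens too. Along the chain I find a charge of 0.36 e on N2 at the reactant end of the path and a charge of 0.14 e on N2 at the transition state. Next to it stand a charge of -0.31 e on N4 at the reactant end of the path and a charge of -0.24 e on N4 at the transition state.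

Now I put the three forming and breaking bonds side by side. C6-N4 has made 15% of its change in bond order. C6-C5 has made 21% of its change in bond order. N4-N2 has made 68% of its change in bond order. N4-N2 is further along than C6-N4 at the transition state, and N4-N2 is further along than C6-C5 at the transition state.

Then the sequence. Along the path N4-N2 changes before C6-N4, and along the path C6-C5 lags behind N4-N2. The path has a single stage. The three forming and breaking bonds have made 35% of their change in bond order on average at the transition state. The blind forecast that the transition state would be central does not hold: this is an early transition state.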